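Which way round does this azide add to this nitroalkene, and what does each way take?

Let us begin with what the drawings show. The azide `Fc1ccc([N:7]=[N+:3]=[N-:1])cc1` is a row of three nitrogens. N7 carries the fluorophenyl ring, N3 stands in the middle, and N1 is the bare terminal atom. The alkene `C[C:9](C)=[CH:5][N+](=O)[O-]` has a double bond between C5 and C9. C5 carries the nitro group and one hydrogen, while C9 carries two methyl groups.

Each end of the azide can meet either end of the alkene, and this gives a fork with two branches. On the nitro-bearing carbon at terminal nitrogen path, `Fc1ccc([N:7]=[N+:3]=[N-:1])cc1.C[C:9](C)=[CH:5][N+](=O)[O-]>>C[C:9]1(C)[N:7](c2ccc(F)cc2)[N:3]=[N:1][C@H:5]1[N+](=O)[O-]`, the new bonds are N7-C9 and N1-C5. On the nitro-bearing carbon at substituted nitrogen path, `Fc1ccc([N:7]=[N+:3]=[N-:1])cc1.C[C:9](C)=[CH:5][N+](=O)[O-]>>C[C:9]1(C)[N:1]=[N:3][N:7](c2ccc(F)cc2)[C@H:5]1[N+](=O)[O-]`, the new bonds are N7-C5 and N1-C9. Both products are rings of five atoms, three nitrogens and two carbons. They differ in where the nitro-bearing carbon sits, and with it the carbon that bears the methyl pair.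

What could one foresee from the drawings alone? Here is the forecaster's line of thought. The forecaster reasoned that the main contact would be between the filled orbital of the azide and the empty orbital of the nitroalkene. The forecaster reasoned that the empty orbital would sit mainly on C9 because the nitro group would draw density away from C5. It expected the filled orbital of the azide to have its larger lobe on N7. The forecaster argued that matching the large lobes would pair N7 with C9 and N1 with C5. It thought that the methyl pair on C9 would resist the approach of the aryl-bearing N7. The forecaster judged that the polarisation imposed by the nitro group would be the stronger influence. The forecaster expected that the path with the nitro-bearing carbon at the terminal nitrogen would have the lower barrier. It guessed a size for the gap between the two barriers as well.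

For the energies, the level is ωB97M-V/def2-TZVP//B3LYP-D3(BJ)/def2-SVP in the gas phase, the energies are given in electronic energy and a barrier is counted from the separated molecules, unless something else is named. On the order of the two barriers, the blind forecast that the nitro-bearing carbon at terminal nitrogen path would have the lower barrier holds: the barrier in electronic energy above the separated molecules at ωB97M-V/def2-TZVP//B3LYP-D3(BJ)/def2-SVP in the gas phase on the nitro-bearing carbon at terminal nitrogen path, 18.0 kcal/mol, is lower than that on the nitro-bearing carbon at substituted nitrogen path, 19.8 kcal/mol. The blind forecast of 2.5 kcal/mol for the gap by which the nitro-bearing carbon at terminal nitrogen path would lie below the other, both barriers taken in electronic energy above the separated molecules at ωB97M-V/def2-TZVP//B3LYP-D3(BJ)/def2-SVP in the gas phase, came out 0.7 kcal/mol too large, which counts as a hit. In the calculation, the barrier in electronic energy above the separated molecules at ωB97M-V/def2-TZVP//B3LYP-D3(BJ)/def2-SVP in the gas phase of the nitro-bearing carbon at substituted nitrogen path lies 1.8 kcal/mol above that of the nitro-bearing carbon at terminal nitrogen path. The nitro-bearing carbon at terminal nitrogen path is favoured over the nitro-bearing carbon at substituted nitrogen path, of the paths computed.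

What sets the two transition states apart? We need the measures before we can answer, and here bond orders are Wiberg bond orders in the IAO basis and charges are IAO charges, at B3LYP-D3(BJ)/def2-SVP. Position along the path comes next: the transition state is early in both paths. Now take the progress of the new bonds. The mean share of their change in bond order that the two forming bonds have made at the transition state of the nitro-bearing carbon at terminal nitrogen path, 37%, and that at the transition state of the nitro-bearing carbon at substituted nitrogen path, 38%, are about the same.

The balance between the two new bonds is the next question. At the transition state of the nitro-bearing carbon at terminal nitrogen path, N7-C9 and N1-C5 are about equally far along. Setting the two paths side by side, the synchronicity at the transition state of the nitro-bearing carbon at substituted nitrogen path, 0.81, is smaller than that at the transition state of the nitro-bearing carbon at terminal nitrogen path, 0.98.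

N7 carries the aryl ring on both paths, and its charge can be compared directly: the charge on N7 at the transition state of the nitro-bearing carbon at terminal nitrogen path, -0.19 e, is more negative than that at the transition state of the nitro-bearing carbon at substituted nitrogen path, -0.16 e.

Now leave the transition states and turn to the two ring products. For these, the reaction energy in electronic energy between the separate, relaxed molecules of the two sides at ωB97M-V/def2-TZVP//B3LYP-D3(BJ)/def2-SVP in the gas phase on the nitro-bearing carbon at substituted nitrogen path, -33.3 kcal/mol, is lower than that on the nitro-bearing carbon at terminal nitrogen path, -26.6 kcal/mol.

One further pair of barriers remains: the barrier in electronic energy above the separated molecules at B3LYP-D3(BJ)/def2-SVP in the gas phase on the nitro-bearing carbon at terminal nitrogen path, 13.0 kcal/mol, and that on the nitro-bearing carbon at substituted nitrogen path, 13.7 kcal/mol, are about the same.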